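`COC(=O)[C:1]1=[C:10](c2ccccn2)[N:6](C)[C:3](=[O:2])[C:8]1=[O:7]`

Look at the bonds that have to go: N6-C3 and C3-C8 both break, and neither is replaced by a new bond to another atom. Here is the step as drawn: `COC(=O)[C:1]1=[C:10](c2ccccn2)[N:6](C)[C:3](=[O:2])[C:8]1=[O:7]>>COC(=O)[C:1](/[C:10](c1ccccn1)=[N:6]/C)=[C:8]=[O:7].[C-:3]#[O+:2]`. What do you see in the reactant? C1, C10, N6, C3 and C8 make up a five-membered ring, where C3 carries O2 and C8 carries O7. Cut N6-C3 and C3-C8, and C3 leaves with O2 as carbon monoxide. The rest of the molecule opens up. N6-C10 rises to a double bond, C1-C10 drops to a single bond, and C8-C1 rises to a double bond, while C3-O2 rises to a triple bond. The ester group stays on C1, the methyl group on N6 and the pyridine ring on C10. The step drawn here, read from left to right, is a loss of carbon monoxide from a pyrrole-2,3-dione to an imidoylketene.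

So what do you want to ask? How high is the saddle point of this step? How far does that number differ from level to level? And how far apart do the two sides of the equation lie at each level?

You need geometries to begin with. The saddle point and the minima on both sides were optimised at B3LYP-D3(BJ)/def2-SVP, and every other level you meet today is a single point on those geometries. Energies are given in electronic energy at B3LYP-D3(BJ)/def2-SVP in the gas phase, unless something else is named, and a barrier is counted from the reactant at its lowest located minimum.

How high is the saddle point, then? The calculation arrives at a barrier of 46.7 kcal/mol in electronic energy above the reactant at its lowest located minimum at B3LYP-D3(BJ)/def2-SVP in the gas phase. Now change the basis set alone, and you have a barrier of 41.4 kcal/mol in electronic energy above the reactant at its lowest located minimum at B3LYP-D3(BJ)/def2-TZVP//B3LYP-D3(BJ)/def2-SVP in the gas phase. Go back to the original basis set with a second functional, and on those same geometries you have a barrier of 54.5 kcal/mol in electronic energy above the reactant at its lowest located minimum at PBE0-D3(BJ)/def2-SVP//B3LYP-D3(BJ)/def2-SVP in the gas phase. A third functional on that basis set brings a barrier of 52.8 kcal/mol in electronic energy above the reactant at its lowest located minimum at ωB97X-D/def2-SVP//B3LYP-D3(BJ)/def2-SVP in the gas phase. Give that third functional another basis set, and you read a barrier of 47.3 kcal/mol in electronic energy above the reactant at its lowest located minimum at ωB97X-D/6-311+G(d,p)//B3LYP-D3(BJ)/def2-SVP in the gas phase.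

What about the two ends of the step? Take the levels in the same order. The starting value is a reaction energy of 41.6 kcal/mol in electronic energy between the separate, relaxed molecules of the two sides at B3LYP-D3(BJ)/def2-SVP in the gas phase. With the basis set changed, you have a reaction energy of 32.2 kcal/mol in electronic energy between the separate, relaxed molecules of the two sides at B3LYP-D3(BJ)/def2-TZVP//B3LYP-D3(BJ)/def2-SVP in the gas phase. The second functional brings a reaction energy of 50.4 kcal/mol in electronic energy between the separate, relaxed molecules of the two sides at PBE0-D3(BJ)/def2-SVP//B3LYP-D3(BJ)/def2-SVP in the gas phase. The third comes to a reaction energy of 43.2 kcal/mol in electronic energy between the separate, relaxed molecules of the two sides at ωB97X-D/def2-SVP//B3LYP-D3(BJ)/def2-SVP in the gas phase. On its other basis set, you find a reaction energy of 34.5 kcal/mol in electronic energy between the separate, relaxed molecules of the two sides at ωB97X-D/6-311+G(d,p)//B3LYP-D3(BJ)/def2-SVP in the gas phase.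

Now set each barrier beside the one at the geometry's own level. Begin with the basis set: in electronic energy in the gas phase, the change from B3LYP-D3(BJ)/def2-SVP to B3LYP-D3(BJ)/def2-TZVP//B3LYP-D3(BJ)/def2-SVP lowers the barrier, counted from the reactant at its lowest located minimum, by 5.3 kcal/mol. Next in line, in electronic energy in the gas phase, the change from B3LYP-D3(BJ)/def2-SVP to PBE0-D3(BJ)/def2-SVP//B3LYP-D3(BJ)/def2-SVP raises the barrier, counted from the reactant at its lowest located minimum, by 7.8 kcal/mol. For the third name on your list, in electronic energy in the gas phase, the change from B3LYP-D3(BJ)/def2-SVP to ωB97X-D/def2-SVP//B3LYP-D3(BJ)/def2-SVP raises the barrier, counted from the reactant at its lowest located minimum, by 6.1 kcal/mol. And for the remaining level, in electronic energy in the gas phase, the change from B3LYP-D3(BJ)/def2-SVP to ωB97X-D/6-311+G(d,p)//B3LYP-D3(BJ)/def2-SVP moves the barrier, counted from the reactant at its lowest located minimum, by 0.6 kcal/mol, which counts as about the same.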